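Start with the imidate as drawn, `C[C:8](=[NH:2])[O:5][CH2:3]/[CH:1]=[CH:4]/c1ccc([N+](=O)[O-])cc1`: C8 carries a methyl group, a double bond to N2 and a single bond to O5. O5 is tied to the methylene carbon C3, C3 is joined to C1, and C1 is double-bonded to C4. C4 bears the nitrophenyl ring, and N2 carries one hydrogen. The product as drawn is `C[C:8]([NH:2][C@H:4](c1ccc([N+](=O)[O-])cc1)[CH:1]=[CH2:3])=[O:5]`: the nitrophenyl ring sits on C4, which now also holds N2, one hydrogen and a vinyl group made of C1 and C3.

The step drawn here, read from left to right, is a [3,3]-sigmatropic rearrangement of an allylic imidate to an amide (the Overman type).

To get from one to the other, N2-C4 forms and O5-C3 breaks in the same step. C8-O5 rises to a double bond and N2-C8 drops to a single bond. C3-C1 rises to a double bond and C1-C4 drops to a single bond. At the saddle point the reacting atoms form a ring of six atoms, in a chair.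

What does the step pay, and how high is the climb? From the structures one would expect the amide to lie clearly below the imidate, with a carbon-oxygen double bond gained for a carbon-nitrogen double bond. The forecaster reasoned that the alkene should lose its conjugation with the nitrophenyl ring, and that this loss should moderate the gain. The forecaster pictured partial positive character building on the allylic fragment as the carbon-oxygen bond lengthens. It reasoned that the nitro group should pull electron density from that very position and push the barrier somewhat up.

What follows is electronic energy at ωB97M-V/def2-TZVP on geometries from B3LYP-D3(BJ)/def2-SVP in the gas phase, with each barrier counted from the reactant at its lowest located minimum, wherever nothing else is named. The climb to the saddle point comes out as a 42.1 kcal/mol barrier at ωB97M-V/def2-TZVP//B3LYP-D3(BJ)/def2-SVP in the gas phase, in electronic energy, above the reactant at its lowest located minimum. The blind forecast of 31.0 kcal/mol for the barrier in electronic energy above the reactant at its lowest located minimum at ωB97M-V/def2-TZVP//B3LYP-D3(BJ)/def2-SVP in the gas phase proved 11.1 kcal/mol too low.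

The path of this step starts at a minimum of its own, and from there the calculation has a 42.0 kcal/mol barrier at ωB97M-V/def2-TZVP//B3LYP-D3(BJ)/def2-SVP in the gas phase, in electronic energy, above the minimum at the reactant end of the path.

Next, the method. On the geometries optimised at B3LYP-D3(BJ)/def2-SVP, the saddle point's and those of the minima on both sides, the barrier in electronic energy above the reactant at its lowest located minimum in the gas phase comes to 38.2 kcal/mol at B3LYP-D3(BJ)/def2-SVP, 36.3 kcal/mol at B3LYP-D3(BJ)/def2-TZVP, 45.2 kcal/mol at M06-2X/6-31G(d), 42.8 kcal/mol at ωB97X-D/def2-TZVP and 42.1 kcal/mol at ωB97M-V/def2-TZVP. Read as a shift, with B3LYP-D3(BJ)/def2-SVP as the reference, B3LYP-D3(BJ)/def2-TZVP//B3LYP-D3(BJ)/def2-SVP gives a barrier, counted from the reactant at its lowest located minimum, that is 1.9 kcal/mol lower, in electronic energy in the gas phase. Read the same way, with B3LYP-D3(BJ)/def2-SVP as the reference, M06-2X/6-31G(d)//B3LYP-D3(BJ)/def2-SVP gives a barrier, counted from the reactant at its lowest located minimum, that is 7.0 kcal/mol higher, in electronic energy in the gas phase, and with B3LYP-D3(BJ)/def2-SVP as the reference, ωB97X-D/def2-TZVP//B3LYP-D3(BJ)/def2-SVP gives a barrier, counted from the reactant at its lowest located minimum, that is 4.6 kcal/mol higher, in electronic energy in the gas phase.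

The surroundings come last. In the first solvent, at B3LYP-D3(BJ)/def2-SVP, in electronic energy, a conductor-like polarizable continuum model of acetonitrile in place of the gas phase lowers the barrier, counted from the reactant at its lowest located minimum, by 1.8 kcal/mol, and at B3LYP-D3(BJ)/def2-SVP, in electronic energy, the SMD (solvation model based on density) continuum model of acetonitrile in place of the gas phase lowers the barrier, counted from the reactant at its lowest located minimum, by 1.4 kcal/mol. In the second solvent, at B3LYP-D3(BJ)/def2-SVP, in electronic energy, a conductor-like polarizable continuum model of toluene in place of the gas phase moves the barrier, counted from the reactant at its lowest located minimum, by 0.9 kcal/mol: the two values count as about the same, and at B3LYP-D3(BJ)/def2-SVP, in electronic energy, the SMD (solvation model based on density) continuum model of toluene in place of the gas phase moves the barrier, counted from the reactant at its lowest located minimum, by 0.5 kcal/mol: the two values count as about the same.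

That leaves where the step leads. The step has a reaction energy of -13.5 kcal/mol at ωB97M-V/def2-TZVP//B3LYP-D3(BJ)/def2-SVP in the gas phase, in electronic energy, between the reactant and the product, each at its lowest located minimum. The blind forecast of -13.0 kcal/mol for the reaction energy in electronic energy between the reactant and the product, each at its lowest located minimum at ωB97M-V/def2-TZVP//B3LYP-D3(BJ)/def2-SVP in the gas phase proved 0.5 kcal/mol too high, which counts as a hit. The path has a reaction energy of -10.5 kcal/mol at ωB97M-V/def2-TZVP//B3LYP-D3(BJ)/def2-SVP in the gas phase, in electronic energy, between the minima at the two ends of the path. The calculation also has a reaction energy of -11.0 kcal/mol at B3LYP-D3(BJ)/def2-SVP in the gas phase, in electronic energy, between the minima at the two ends of the path.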